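In `FC(F)(F)O/[CH:9]=[CH:2]\[CH2:8][N:4]=[N+:1]=[N-:7]>>FC(F)(F)O[C@H:9]([N:7]=[N+:1]=[N-:4])[CH:2]=[CH2:8]`, the bond N7-C9 has to form and the bond N4-C8 has to break. As drawn, from left to right, this step is a [3,3]-sigmatropic shift of an allylic azide (Winstein rearrangement). A sceptic checks the drawing line by line. In the reactant, the azide chain N4, N1, N7 is attached to C8 through N4, and C9 carries the oxygen of the trifluoromethoxy group and a double bond to C2. In the product, the same chain is attached to C9 through its other end, N7, and N4 is now the chain's terminal atom. C2-C9 drops to a single bond, and C8-C2 rises to a double bond. C9 ends up with four different substituents: hydrogen, the oxygen, N7 and C2.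

The drawing holds no energy, so what has to be known? How high is the saddle point? What does each further level give on the same structures? By how much do those numbers differ from the first one?

The saddle point and the minima on both sides were optimised at B3LYP-D3(BJ)/def2-SVP, and every other level here is a single point on those geometries. Unless the sentence names something else, read every energy as electronic energy at B3LYP-D3(BJ)/def2-SVP in the gas phase and every barrier as measured from the reactant at its lowest located minimum. For the height of the saddle point, the calculation finds a 26.3 kcal/mol barrier at B3LYP-D3(BJ)/def2-SVP in the gas phase, in electronic energy, above the reactant at its lowest located minimum. The next level brings a 29.4 kcal/mol barrier at PBE0-D3(BJ)/def2-SVP//B3LYP-D3(BJ)/def2-SVP in the gas phase, in electronic energy, above the reactant at its lowest located minimum. The remaining level brings a 32.7 kcal/mol barrier at ωB97X-D/def2-SVP//B3LYP-D3(BJ)/def2-SVP in the gas phase, in electronic energy, above the reactant at its lowest located minimum.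

The two ends of the path need the same check. Reactant and product each contain one carbon-carbon double bond and one azide group, so the drawing leaves their energy difference open. What separates them? The calculation arrives at a -0.4 kcal/mol reaction energy at B3LYP-D3(BJ)/def2-SVP in the gas phase, in electronic energy, between the reactant and the product, each at its lowest located minimum. The next level brings a -0.2 kcal/mol reaction energy at PBE0-D3(BJ)/def2-SVP//B3LYP-D3(BJ)/def2-SVP in the gas phase, in electronic energy, between the reactant and the product, each at its lowest located minimum. The remaining level brings a -0.6 kcal/mol reaction energy at ωB97X-D/def2-SVP//B3LYP-D3(BJ)/def2-SVP in the gas phase, in electronic energy, between the reactant and the product, each at its lowest located minimum.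

That leaves the last question, how far each further barrier stands from the one at the geometry's own level. Set against B3LYP-D3(BJ)/def2-SVP, PBE0-D3(BJ)/def2-SVP//B3LYP-D3(BJ)/def2-SVP raises the barrier, counted from the reactant at its lowest located minimum, by 3.1 kcal/mol; both barriers are in electronic energy in the gas phase. Set against B3LYP-D3(BJ)/def2-SVP, ωB97X-D/def2-SVP//B3LYP-D3(BJ)/def2-SVP raises the barrier, counted from the reactant at its lowest located minimum, by 6.4 kcal/mol; both barriers are in electronic energy in the gas phase.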